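Before any energy is quoted, what do the drawn structures say? In the starting molecule `C=C(N)[C:5](N)=[C:8]([NH2:3])[NH2:2]`, C5 and C8 are joined by a double bond. C8 carries two amino groups, N2 and N3. C5 carries one amino group of its own and a vinyl unit that bears a further amino group. In the product `C=C(N)[C:5](N)([C-:8]=[NH2+:3])[NH2:2]`, N2 sits on C5, which now holds two amino groups beside the vinyl unit. C8 keeps only N3 and is drawn with a negative formal charge, while N3 is drawn positive.

What has to change, then? The C5-N2 bond forms and the C8-N2 bond breaks, so one amino group shifts from one carbon to its neighbour. As drawn, C8-C5 drops to a single bond and C8-N3 rises to a double bond. At the saddle point N2, C5 and C8 form a ring of three atoms, and the C8-N3 bond lies outside that ring.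

How high is the barrier for such a shift, and how does the number depend on the level chosen to evaluate it? A convention is needed before an answer means anything: barriers are counted from the minimum at the reactant end of the path; unless something else is named they are given in electronic energy, in the gas phase, at B3LYP-D3(BJ)/def2-SVP. The saddle point and both minima were optimised at that level, and each of the other levels is a single point on those structures.

What does each level give for the climb? In the calculation, with the saddle point and the minima on both sides kept as optimised at B3LYP-D3(BJ)/def2-SVP, the barrier in electronic energy above the minimum at the reactant end of the path in the gas phase comes to 72.0 kcal/mol at B3LYP-D3(BJ)/def2-SVP, 72.2 kcal/mol at B3LYP/def2-SVP and 70.9 kcal/mol at M06-2X/def2-TZVP.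

What of the energy between the two ends of the path? The geometry's own level yields a reaction energy in electronic energy between the minima at the two ends of the path at B3LYP-D3(BJ)/def2-SVP in the gas phase that comes to 37.1 kcal/mol. Leaving out the dispersion term yields a reaction energy in electronic energy between the minima at the two ends of the path at B3LYP/def2-SVP//B3LYP-D3(BJ)/def2-SVP in the gas phase that comes to 38.0 kcal/mol. The third level returns a reaction energy in electronic energy between the minima at the two ends of the path at M06-2X/def2-TZVP//B3LYP-D3(BJ)/def2-SVP in the gas phase that comes to 35.2 kcal/mol.

What does the dispersion term do to the barrier? Here, at B3LYP-D3(BJ)/def2-SVP, in electronic energy, the D3(BJ) dispersion term moves the barrier, counted from the minimum at the reactant end of the path, by 0.2 kcal/mol, which counts as about the same. And the change to the remaining level? For this saddle point, going from B3LYP-D3(BJ)/def2-SVP to M06-2X/def2-TZVP//B3LYP-D3(BJ)/def2-SVP, in electronic energy in the gas phase, lowers the barrier, counted from the minimum at the reactant end of the path, by 1.2 kcal/mol.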